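On seeing `O=C[CH2:6][C:7]#[C:4][CH2:5]O`, the forecaster thought of two hydrogens that leave as one molecule. The forecaster pictured the alkyne as a rod that would hold C6 and C5 apart. It reasoned that H6 and H5 could meet only at the price of bending that rod and stretching both bonds to hydrogen, and that little new bonding would pay for this at that stage.

What do the drawn structures themselves say? The labelled reaction is `O=C[CH2:6][C:7]#[C:4][CH2:5]O>>[H][H].O=C[CH:6]=[C:7]=[C:4]=[CH:5]O`. C6 bears the formyl group and H6, and C5 bears the hydroxyl group and H5. C6-H6 breaks, C5-H5 breaks, and H5-H6 forms. C7-C6 rises to a double bond, C5-C4 rises to a double bond, and the triple bond C4-C7 drops to a double bond. At the saddle point the reacting atoms make a ring of six.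

How high did the forecaster put the barrier? The forecaster argued that the bending and the loss of two strong bonds to hydrogen should make the climb costly. It thought that the formyl and hydroxyl groups would conjugate with the product chain and so trim the barrier somewhat.

Which bond to hydrogen would be stretched further? The forecaster reasoned that the formyl group should make H6 acidic, and that the hydroxyl group should make H5 hydride-like. The forecaster pictured a proton from C6 meeting a hydride from C5, and so expected C6-H6 to be the longer of the two.

Where would the transition state lie? The forecaster held that the step would cost energy overall, and that the bond between the two hydrogens should be largely made while the bonds to carbon still held. The forecaster concluded that the transition state would be late.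

What geometry does the calculation give? The reactant has C5-H5 measuring 1.09 Å in the reactant as the data set optimised it and C6-H6 measuring 1.10 Å. The saddle point shows 0.96 Å for H5-H6 and 1.51 Å for C5-H5 and 1.58 Å for C6-H6 at the transition state. The calculation gives H5-H6 measuring 0.75 Å in the products as the data set optimised them together.

How far has each bond come? A convention is needed here: by bond order is meant the Wiberg bond order in the IAO basis, by charge the IAO charge, at B3LYP-D3(BJ)/def2-SVP on the data set's geometries. On the three bonds to hydrogen: H5-H6 stands at 52% of its change in bond order at the transition state, C5-H5 stands at 57% of its change in bond order, and C6-H6 stands at 62% of its change in bond order. On their mean: the three forming and breaking bonds have made 57% of their change in bond order on average. By bond order H5-H6 lags the breaking bonds, so the guess that it would be largely made while they still held is not borne out. In the carbon chain the calculation finds a C5-C4 bond order of 1.29, a C4-C7 bond order of 2.38 and a C7-C6 bond order of 1.40.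

What do the charges on the two hydrogens look like? The calculation puts 0.16 e on H5 in the reactant as the data set optimised it and 0.18 e on H6. The saddle point carries -0.01 e on H5 at the transition state and 0.06 e on H6.

How high is the saddle point? A word on the energies comes beforehand: unless something else is named, an energy here is an electronic energy with zero-point energy at ωB97X-D3/def2-TZVP in the gas phase, and a barrier is counted from the reactant as the data set optimised it. The energies at ωB97X-D3/def2-TZVP are those of the data set of Grambow, Pattanaik and Green; the set checked that the motion of the imaginary mode fits the bonds that change and reports no path followed down from the saddle point; bond orders, charges and any energy named at B3LYP-D3(BJ)/def2-SVP are ours, on the data set's geometries. The calculation gives a 75.1 kcal/mol barrier in electronic energy with zero-point energy at ωB97X-D3/def2-TZVP in the gas phase (above the reactant as the data set optimised it). For the two sides it gives a reaction energy of 27.4 kcal/mol in electronic energy with zero-point energy at ωB97X-D3/def2-TZVP in the gas phase (between the two sides as the data set optimised them). For the back reaction it gives a reverse barrier of 47.8 kcal/mol in electronic energy with zero-point energy at ωB97X-D3/def2-TZVP in the gas phase (above the products as the data set optimised them together, as one complex).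

What became of each guess? On the barrier: the blind forecast of 64.0 kcal/mol for the barrier in electronic energy with zero-point energy at ωB97X-D3/def2-TZVP in the gas phase (above the reactant as the data set optimised it) came out 11.1 kcal/mol too low. On the bond at the carbon with the hydroxyl group: the blind forecast of 1.42 Å for C5-H5 at the transition state came out 0.09 Å too short, which counts as a hit. On the bond at the carbon with the formyl group: the forecast of 1.53 Å for C6-H6 came out 0.05 Å too short, which counts as a hit. On the position of the saddle point: the blind forecast that the transition state would be late does not hold: the transition state is central.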